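Notes to self on this step. The forecaster had the two structures, the list of changing bonds, the level and the medium; it had none of the calculation's numbers. Everything starts from the drawing: `C/[N:3]=[C:1](\c1ccoc1)[N:2]=[N+:8]=[N-:7]>>C[n:3]1[c:1](-c2ccoc2)[n:2][n:8][n:7]1`.

The step drawn here, read from left to right, is an azide-tetrazole ring closure.

Left side first. C1 carries the furan ring, a double bond to N3 and a single bond to N2. N3 bears the methyl group. N2, N8 and N7 make up the azide, with N8 in the middle and N7 at the free end. The chain N3, C1, N2, N8, N7 has five atoms, and N3 and N7 are its two ends. The right side is a five-membered ring of one carbon and four nitrogens, with a methyl group on one nitrogen and the furan ring on the carbon. The formal charges of the azide are gone in that drawing. N3-N7 is the one new bond, and nothing breaks. C1-N2, N3-C1, N2-N8 and N8-N7 stay bonded and change in order.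

The forecaster assumed a productive geometry, with the methyl group on the furan side and the lone pair of N3 aimed at the azide. The forecaster pictured N3 attacking N7 with that lone pair. It reasoned that the pi system of the chain would reorganise in the same motion. It reasoned that the azide would have to bend at N8 as N7 turned toward N3. The forecaster judged that this bending would be the main cost of the climb. It guessed a figure for the barrier on that footing, counted from the open reactant. The forecaster argued that turning a dipolar azide into ordinary covalent bonds should pull the step strongly forward. It reasoned that such a step should keep the transition state from coming late. It expected a central transition state. The forecaster expected N3-N7 to lie between a nonbonded contact and the final ring bond, and it expected the pi bonds to stay largely in their reactant pattern.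

Now the calculation, starting with the shape of the path. The path runs in one stage.

Next question: the new bond. The optimised product has N3-N7 measuring 1.35 Å at the product end of the path. The optimised saddle point has N3-N7 measuring 2.19 Å at the transition state. The forecast of 2.05 Å for N3-N7 was 0.14 Å too short, which counts as a hit.

Then the height of the climb. Barriers are counted from the minimum at the reactant end of the path; unless something else is named they are given in electronic energy, in the gas phase, at ωB97M-V/def2-TZVP//B3LYP-D3(BJ)/def2-SVP. The surroundings of the molecule come next. Going from the gas phase to a conductor-like polarizable continuum model of acetonitrile at B3LYP-D3(BJ)/def2-SVP, in electronic energy, moves the barrier, counted from the reactant at its lowest located minimum, by 0.5 kcal/mol, which counts as about the same. With a different continuum, going from the gas phase to the SMD (solvation model based on density) continuum model of toluene at B3LYP-D3(BJ)/def2-SVP, in electronic energy, moves the barrier, counted from the reactant at its lowest located minimum, by 0.8 kcal/mol, which counts as about the same. Now the choice of functional and basis set. Keeping the structures of the saddle point and of the minima on both sides as B3LYP-D3(BJ)/def2-SVP gave them, the barrier in electronic energy above the minimum at the reactant end of the path in the gas phase is 13.1 kcal/mol at B3LYP-D3(BJ)/def2-SVP, 15.8 kcal/mol at M06-2X/6-311+G(d,p), 14.8 kcal/mol at M06-2X/6-31G(d), 14.3 kcal/mol at ωB97X-D/def2-SVP and 13.8 kcal/mol at ωB97M-V/def2-TZVP. The blind forecast of 16.0 kcal/mol for the barrier in electronic energy above the minimum at the reactant end of the path at ωB97M-V/def2-TZVP//B3LYP-D3(BJ)/def2-SVP in the gas phase was 2.2 kcal/mol too high.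

Over the whole step the calculation has a -22.8 kcal/mol reaction energy in electronic energy between the minima at the two ends of the path at ωB97M-V/def2-TZVP//B3LYP-D3(BJ)/def2-SVP in the gas phase.

Remaining question: how far charges and bonds have come at the saddle point. The charges are IAO charges and the bond orders are of Wiberg's kind, in the IAO basis, at B3LYP-D3(BJ)/def2-SVP. The attacking nitrogen carries -0.33 e on N3 at the reactant end of the path and -0.25 e on N3 at the transition state. The azide end carries -0.13 e on N7 at the reactant end of the path and -0.08 e on N7 at the transition state. In the closing ring the calculation places N3-N7 with a bond order of 0.32, and N3-N7 stands at 23% of its change in bond order. The bonds of the chain stand with C1-N2 with a bond order of 1.08, N3-C1 with a bond order of 1.72 and N8-N7 with a bond order of 2.20. The blind forecast that the transition state would be central does not hold: the transition state is early.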